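Take a look at this reaction with me: `O(C[C:2]#[CH:4])Cn1cnc2c1ncnc2Sc1n(cnc1[N+]([O-])=O)C.c1(ccc(F)cc1)C[N:5]=[N+:9]=[N-:7]>>c1(F)ccc(cc1)C[n:5]1[cH:4][c:2](COCn2cnc3c(Sc4c(ncn4C)[N+](=O)[O-])ncnc32)[n:7][n:9]1`. On seeing it, the forecaster thought of a plain alkyl azide meeting a terminal alkyne. This is a cycloaddition of an azide to a terminal alkyne that gives the 1,4-triazole.

What can you read off the drawing? Two bonds form, C4-N5 and C2-N7. C4 is the alkyne carbon that bears hydrogen, and C2 is the one joined to the methylene of the ether arm. N5 bears the fluorobenzyl group, N9 is the central nitrogen, and N7 is the terminal one. In the product C2, C4, N5, N9 and N7 make up the triazole ring.

The forecaster was given the drawings, the changing bonds, the method and the questions, and no number. What did it make of the substrate? It judged the alkyne neither strongly activated nor strongly hindered. The forecaster thought the purine and nitroimidazole units too remote to polarise the triple bond. It assumed that the benzylic azide would behave like a simple alkyl azide. The fluorine should have almost no influence. The forecaster reasoned that both partners would have to distort before much bonding paid back.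

And the sheer size of the substrate? The forecaster pictured its large ring systems holding the azide and the fluorobenzyl ring by dispersion. That hold might be partly lost if the alkyne arm had to reach away, and the forecaster concluded that the barrier would sit a little above a small-model value.

What about the two new bonds? The forecaster reasoned that N7 was unsubstituted and carried the larger orbital coefficient. It expected N7 to come close to C2 despite the substituent on that carbon. The forecaster expected the benzyl-bearing N5 to stand further from C4. C2-N7 should be the shorter of the two at the saddle point.

Now you can turn to the numbers. Both geometries and energies were computed with the neural network potential OrbMol v2. The potential approximates ωB97M-V with def2-TZVPD. Geometries and energies both carry a correction from a small network trained on like steps at the potential's target DFT level. Gas-phase electronic energy is meant, counted from the partners' complex.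

How high is the step? The calculation arrives at a 21.5 kcal/mol barrier. The blind guess of 23.0 kcal/mol for the barrier came out 1.5 kcal/mol too high. Only one starting arrangement and conformer of the partners was followed.

And the energy of the step as a whole? Here you find a reaction energy that comes to -74.5 kcal/mol, between the two end minima.

Next, the bonds themselves. GFN2-xTB gave both the charges and the Wiberg bond orders. How far have they changed at the transition state? The new bonds there carry a C4-N5 bond order of 0.26 at the transition state and a C2-N7 bond order of 0.25. For the alkyne and the azide themselves, the same structure has a C4-C2 bond order of 2.60, an N5-N9 bond order of 1.46 and an N9-N7 bond order of 2.10.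

Look at the finished triazole ring for comparison, which has a C4-N5 length of 1.35 Å at the product end and C2-N7 measuring 1.36 Å at the product end.

Now the distances at the saddle point. The optimised structure has a C4-N5 length of 2.11 Å in the transition state. The forecast of 2.25 Å for C4-N5 was 0.14 Å too long. The second new bond comes next, with C2-N7 measuring 2.20 Å at the transition state. The guess of 2.14 Å for C2-N7 turned out 0.06 Å too short. The expectation that C2-N7 would be the shorter of the two new bonds did not hold.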